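`C[C:9]([CH3:7])=[C:6](c1ccc([N+](=O)[O-])cc1)[CH:1]=[O:2]`

Reacting atoms first. C7 is a methyl carbon on C9, and H7 is one of its three hydrogens. C9 carries a second methyl group as well and is double-bonded to C6. Neither C9 nor C6 bears a hydrogen. C6 carries a para-nitrophenyl ring and the aldehyde carbon C1. C1 has one hydrogen of its own and a double bond to O2, and O2 bears no hydrogen in the reactant.

Here is the step as drawn: `C[C:9]([CH3:7])=[C:6](c1ccc([N+](=O)[O-])cc1)[CH:1]=[O:2]>>C[C:9](=[CH2:7])/[C:6](c1ccc([N+](=O)[O-])cc1)=[CH:1]\[OH:2]`.

The step drawn here, read from left to right, is a [1,5] sigmatropic shift of hydrogen from a methyl group, cis to the carbonyl group, to the oxygen of an enone or enal, giving a dienol.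

H7 passes from carbon to oxygen: the H7-C7 bond breaks and the H7-O2 bond forms. Along the chain between C7 and O2, C7-C9 rises to a double bond, C9-C6 drops to a single bond, C6-C1 rises to a double bond and C1-O2 drops to a single bond.

What is new in the product, `[CH2:7]=[C:9](C)/[C:6](=[CH:1]\[OH:2])c1ccc([N+](=O)[O-])cc1`, is a hydroxyl group on C1, with O2 now bearing the former H7, and a methylene end at C7, which has two hydrogens left. Its two carbon-carbon double bonds, C7-C9 and C6-C1, are joined through C9-C6. The drawing places O2 and C9 on the same side of the C6-C1 double bond.

The geometries come from B3LYP-D3(BJ)/def2-SVP; the barriers, electronic energies in the gas phase, count from the reactant at its lowest located minimum.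

This step's barrier is 27.6 kcal/mol at M06-2X/def2-TZVP and 28.3 kcal/mol at ωB97M-V/def2-TZVP: it moves by +0.7 kcal/mol.

The median move among 225 steps of its class computed alike is +0.5 kcal/mol; eight of ten of those steps lie between +0.2 kcal/mol and +0.8 kcal/mol: this step lies inside that span.

On a next step computed alike the M06-2X/def2-TZVP barrier and the class's median together estimate the barrier that ωB97M-V/def2-TZVP would give, allowance 0.3 kcal/mol: eight of ten or more of the steps counted came within the allowance.

0.7 kcal/mol is this step's miss with nothing added, 0.2 kcal/mol its miss with the median added (27.6 kcal/mol gives 28.1 kcal/mol, against 28.3 kcal/mol at ωB97M-V/def2-TZVP); the second is within the allowance.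

This step is one of the 225 steps counted.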